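In `C[C:9](=[O:1])[SiH2:5]c1ccccn1>>C[C:9][O:1][SiH2:5]c1ccccn1` the bond to be made is Si5-O1 and the bond to be broken is Si5-C9. As drawn, from left to right, this step is a 1,2-shift of silicon from carbon to oxygen in an acylsilane.

The reactant is a neutral molecule with no formal charge on any atom, and it is built from three parts: a methyl group, a carbonyl group and a silyl group that carries a heterocycle. C9 is the carbonyl carbon. It has three neighbours as drawn: the methyl carbon, O1 through a double bond and Si5 through a single bond. It bears no hydrogen. O1 is a terminal oxygen, bonded to C9 alone. Si5 has four single bonds: one to C9, two to hydrogen atoms and one to a carbon of the heterocycle. That heterocycle is a six-membered pyridine ring with five carbons and one nitrogen. The ring carbon that carries the silicon is directly bonded to the ring nitrogen. Si5 and O1 are both bonded to C9, so the silicon changes its partner between two adjacent atoms. The silicon keeps its two hydrogen atoms and its ring throughout, and the methyl group stays on C9. The ring nitrogen carries no label, and none of its bonds changes between the two structures.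

The new Si5-O1 bond makes O1 a bridge between C9 and Si5, and C9-O1 drops to a single bond. C9 now has two neighbours, the methyl carbon and O1, and is drawn as a neutral carbene carbon.

Both barriers count from the reactant at its lowest located minimum, at B3LYP-D3(BJ)/def2-SVP in the gas phase, with geometries and harmonic frequencies of that level; in this class one molecule passes through the saddle point. Added here is the change in zero-point energy, the energy that a molecule's vibrations keep even at absolute zero. The barrier goes from 35.9 kcal/mol in electronic energy to 35.1 kcal/mol with zero-point energy: by -0.8 kcal/mol. 81 reactions counted for the class: a median correction of -0.7 kcal/mol, four in five between -1.1 kcal/mol and -0.4 kcal/mol. A margin of 0.4 kcal/mol around the electronic barrier less 0.7 kcal/mol took in at least four in five of these reactions: keep it for a further reaction. Here: 35.2 kcal/mol with the median correction, 35.1 kcal/mol by the calculation: 0.1 kcal/mol apart, inside the margin. B3LYP-D3(BJ)/def2-SVP puts this step's electronic barrier too high: on the same geometries ωB97M-V/def2-TZVP gives 28.3 kcal/mol.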